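In `CS/[CH:7]=[CH:2]/[CH:8]=[CH2:3].FC[CH:9]=[O:5]>>CS[C@H:7]1[CH:2]=[CH:8][CH2:3][C@H:9](CF)[O:5]1`, a methylthio group sits on C7, at one end of the chain C7, C2, C8, C3, and a fluoromethyl group sits on C9, the aldehyde carbon. C3 at the other end is a methylene group, and O5 is the carbonyl oxygen. As drawn, from left to right, this step is a hetero-Diels-Alder reaction of a diene with a heterodienophile. As drawn, C3-C9 forms and C7-O5 forms, closing a ring of six atoms in the product. In the drawing, C9-O5 drops to a single bond, C2-C7 drops to a single bond, C3-C8 drops to a single bond and C8-C2 rises to a double bond.

From the structures one would expect the sulfur to push electron density into the diene, and the fluorine should draw density from the carbonyl. The forecaster reasoned that the two groups should bring the barrier below that of a plain diene and aldehyde pair. The forecaster reasoned that two pi bonds would give way to two sigma bonds. It argued that the lost carbonyl pi bond would be a strong one and that less energy should be released than in an all-carbon cycloaddition.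

The saddle point in question is the exo one, its reacting atoms forming a ring of six. Numbers need a convention: unless something else is named, an energy here is an electronic energy at ωB97M-V/def2-TZVP on geometries from B3LYP-D3(BJ)/def2-SVP in the gas phase and a barrier is counted from the separated molecules. The calculation gives an 18.6 kcal/mol barrier above the separated molecules, in electronic energy at ωB97M-V/def2-TZVP//B3LYP-D3(BJ)/def2-SVP in the gas phase. The blind forecast of 22.0 kcal/mol for the barrier in electronic energy above the separated molecules at ωB97M-V/def2-TZVP//B3LYP-D3(BJ)/def2-SVP in the gas phase was 3.4 kcal/mol too high.

The same saddle point carries a 24.2 kcal/mol barrier above the complex of the two partners, in electronic energy at ωB97M-V/def2-TZVP//B3LYP-D3(BJ)/def2-SVP in the gas phase. The two zeros also stand apart at the level that supplied the geometries. Counted from the complex of the two partners the barrier in electronic energy at B3LYP-D3(BJ)/def2-SVP in the gas phase is 8.7 kcal/mol higher than counted from the separated molecules. Keep basis-set superposition in mind: with a double-zeta basis, partners that sit close use each other's basis functions, so the complex and the saddle point both come out a few kcal/mol too low relative to the separated molecules.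

The next variable is the level, with the geometries held. With the saddle point and the minima on both sides kept as optimised at B3LYP-D3(BJ)/def2-SVP, the barrier in electronic energy above the separated molecules in the gas phase comes to 13.3 kcal/mol at B3LYP-D3(BJ)/def2-SVP, 19.8 kcal/mol at B3LYP/6-31G(d), 17.8 kcal/mol at ωB97X-D/6-311+G(d,p), 16.9 kcal/mol at ωB97X-D/def2-SVP and 18.6 kcal/mol at ωB97M-V/def2-TZVP. Step by step, from B3LYP-D3(BJ)/def2-SVP to B3LYP/6-31G(d)//B3LYP-D3(BJ)/def2-SVP the barrier, counted from the separated molecules, rises by 6.5 kcal/mol; both barriers are in electronic energy in the gas phase. Next, from B3LYP-D3(BJ)/def2-SVP to ωB97X-D/6-311+G(d,p)//B3LYP-D3(BJ)/def2-SVP the barrier, counted from the separated molecules, rises by 4.5 kcal/mol; both barriers are in electronic energy in the gas phase. Then, from B3LYP-D3(BJ)/def2-SVP to ωB97X-D/def2-SVP//B3LYP-D3(BJ)/def2-SVP the barrier, counted from the separated molecules, rises by 3.6 kcal/mol; both barriers are in electronic energy in the gas phase.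

Last comes the medium, with four continuum treatments. In the first, the barrier, counted from the separated molecules, moves by 0.4 kcal/mol on the way from the gas phase into a conductor-like polarizable continuum model of acetonitrile, at B3LYP-D3(BJ)/def2-SVP, in electronic energy: the two values count as about the same. In the second, the barrier, counted from the separated molecules, moves by 0.4 kcal/mol on the way from the gas phase into the SMD (solvation model based on density) continuum model of acetonitrile, at B3LYP-D3(BJ)/def2-SVP, in electronic energy: the two values count as about the same. In the third, the barrier, counted from the separated molecules, moves by 0.2 kcal/mol on the way from the gas phase into a conductor-like polarizable continuum model of toluene, at B3LYP-D3(BJ)/def2-SVP, in electronic energy: the two values count as about the same. In the fourth, the barrier, counted from the separated molecules, moves by 0.2 kcal/mol on the way from the gas phase into the SMD (solvation model based on density) continuum model of toluene, at B3LYP-D3(BJ)/def2-SVP, in electronic energy: the two values count as about the same.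

The step ends in `CS[C@H]1C=CC[C@H](CF)O1`. The path yields a reaction energy that comes to -20.7 kcal/mol between the minima at the two ends of the path, in electronic energy at B3LYP-D3(BJ)/def2-SVP in the gas phase. The same two ends carry a reaction energy that comes to -24.0 kcal/mol between the minima at the two ends of the path, in electronic energy at ωB97M-V/def2-TZVP//B3LYP-D3(BJ)/def2-SVP in the gas phase. The separated species show a reaction energy that comes to -32.3 kcal/mol between the separate, relaxed molecules of the two sides, in electronic energy at ωB97M-V/def2-TZVP//B3LYP-D3(BJ)/def2-SVP in the gas phase. The blind forecast of -20.0 kcal/mol for the reaction energy in electronic energy between the separate, relaxed molecules of the two sides at ωB97M-V/def2-TZVP//B3LYP-D3(BJ)/def2-SVP in the gas phase was 12.3 kcal/mol too high.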